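Study notes on one ring and what leaves it. Start at the reactant end, with every bond of the ring still in place: `COc1ccccc1-n1nc(C)oc1=O`. The full step, with labels on the reacting atoms, is `COc1ccccc1-[n:7]1[n:6][c:5](C)[o:8][c:1]1=O>>COc1ccccc1[N-:7][N+:6]#[C:5]C.O=[C:1]=[O:8]`. The step drawn here, read from left to right, is a loss of carbon dioxide from a 1,3,4-oxadiazol-2(3H)-one to a nitrile imine.

Read the ring off the labels. It has five atoms: C1, O8, C5, N6 and N7. C1 is the carbonyl carbon, double-bonded to an oxygen outside the ring and joined to O8 and N7 inside it. C5 carries the methyl group and sits between O8 and N6. N6 has no substituent, only its ring bonds to N7 and C5. N7 carries the aryl ring, whose methoxy group stands on the neighbouring ring carbon.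

Two bonds are drawn as breaking: C5-O8 and N7-C1. Cut those two and the ring gives two fragments. One is carbon dioxide, made of C1, O8 and the carbonyl oxygen. The other is the chain of N7, N6 and C5, with the aryl group at one end and the methyl group at the other. As drawn, that chain has a triple bond between N6 and C5, a positive charge on N6 and a negative charge on N7.

Three things are open: the sequence of the two cuts, the place of the saddle point on the path, and its height. For everything on bonds from here on, the bond orders are of Wiberg's kind, in the IAO basis.

Do C5-O8 and N7-C1 change together, or one after the other? Along the path C5-O8 changes before N7-C1. In numbers, C5-O8 reaches half of its change at 30% of the stretch of the path in which the bonds change, and N7-C1 reaches half of its change at 54% of that stretch. The path has a single stage.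

Energies come in now: unless something else is named, an energy here is an electronic energy at B3LYP-D3(BJ)/def2-SVP in the gas phase, and a barrier is counted from the minimum at the reactant end of the path.

Where does the transition state lie? The transition state lies at 55% of the stretch of the path in which the bonds change. Now look at C5-O8 and N7-C1 at that spot: at 55% of the stretch of the path in which the bonds change the electronic energy at B3LYP-D3(BJ)/def2-SVP in the gas phase is 51.2 kcal/mol above the minimum at the reactant end of the path, with C5-O8 at 2.32 Å (bond order 0.14), N7-C1 at 1.72 Å (0.56).

Which of the two bonds has come further there? At the transition state, C5-O8 is further along than N7-C1.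

How far have the bond changes come overall? Judged by how far the bond changes have come at the transition state, 69% on average (under 40% early, over 60% late), the transition state is late; the per cent of the stretch says where it lies on the way, which is another measure.

The calculation puts the climb at a barrier of 51.2 kcal/mol in electronic energy above the minimum at the reactant end of the path at B3LYP-D3(BJ)/def2-SVP in the gas phase. Beside it stands a barrier of 57.4 kcal/mol in electronic energy above the minimum at the reactant end of the path at ωB97M-V/def2-TZVP//B3LYP-D3(BJ)/def2-SVP in the gas phase.

Then C5-O8 and N7-C1 once again: at 97% of the stretch of the path in which the bonds change the electronic energy at B3LYP-D3(BJ)/def2-SVP in the gas phase is 43.6 kcal/mol above the minimum at the reactant end of the path, with C5-O8 at 2.77 Å (bond order 0.01), N7-C1 at 2.23 Å (0.14). The point at 97% of that stretch is not the path's end: its energy stands 7.7 kcal/mol above the minimum at the product end of the path. The step as drawn has a reaction energy in electronic energy between the minima at the two ends of the path at B3LYP-D3(BJ)/def2-SVP in the gas phase that comes to 35.9 kcal/mol.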